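Two bonds are at stake in `c1nc2c(c(=O)[nH]c(=O)n2CCCCC)[n:7]c1.[CH2:5](c1ccc(F)cc1)[Br:4]>>O=c1[nH]c(c2c(ncc[n+:7]2[CH2:5]c2ccc(cc2)F)n1CCCCC)=O.[Br-:4]`: N7-C5 forms and C5-Br4 breaks. The change drawn is a substitution of halide by the ring nitrogen of a pyridine-type heteroarene. C5 is the methylene carbon between Br4 and the fluorinated benzene ring, and N7 is a ring nitrogen of the substrate that bears neither hydrogen nor substituent. In the product N7 bears a formal positive charge, and Br4 stands alone as bromide. What has to be known? How high does the saddle point between these two sides lie, and what is such a height a height of: which kind of energy, and counted from which zero? Before any number can mean anything, the terms need fixing: the scale is gas-phase electronic energy, from the separated molecules, unless noted. The origin of both energies and geometries is OrbMol v2, which is a neural network potential. On these terms the calculation gives the step a barrier of 33.5 kcal/mol, in electronic energy, above the separated molecules. What becomes of that height once vibrations enter? The treatment of low modes after Grimme gives each vibration an entropy between that of a harmonic oscillator and that of a free rotor, closer to the rotor the softer the vibration, while zero-point energy and enthalpy stay harmonic. With that treatment the step carries a barrier of 48.7 kcal/mol, in free energy (298 K, 1 atm, low modes after Grimme), above the isolated molecules. Free energy instead of electronic energy lifts the barrier counted from the separate molecules by 15.2 kcal/mol. And the zero itself: must it be the isolated molecules, or can the count begin with the two partners held side by side? The step then carries a barrier of 44.4 kcal/mol, in electronic energy, above the partners' complex. From the complex of both partners the electronic barrier is 10.9 kcal/mol higher than from the isolated molecules. Its free-energy counterpart is a barrier of 45.0 kcal/mol, in free energy, above the two partners' complex. The path was followed from one initial conformer. The potential mimics ωB97M-V/def2-TZVPD.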